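`C[C@@H:6]([CH2:4][CH:9]=[CH2:5])[C:2](F)=[CH2:7]`

The ring in which the bonds change holds six atoms at the saddle point, C5, C9, C4, C6, C2 and C7, and the step runs like this: `C[C@@H:6]([CH2:4][CH:9]=[CH2:5])[C:2](F)=[CH2:7]>>C/[CH:6]=[C:2](/F)[CH2:7][CH2:5][CH:9]=[CH2:4]`. At the saddle point that ring is a boat.

Take the left side as you would at the desk. C6 carries a methyl group and a hydrogen, and it is tied to C4 of the chain C4, C9, C5 and to C2, which bears the fluorine. On the right side the fluorine stays on C2, the methyl group stays on C6, and C7 is now joined to C5. So C5-C7 forms and C4-C6 breaks. C5-C9 drops to a single bond and C9-C4 rises to a double bond. C2-C7 drops to a single bond and C6-C2 rises to a double bond. As drawn, from left to right, this step is a Cope rearrangement.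

The saddle point and the minima on both sides were optimised at B3LYP-D3(BJ)/def2-SVP, and each other level here is a single point on those geometries. Two things are open for anyone planning around this step. How high is the barrier, and does the product lie below the reactant? And how far does each answer differ from level to level on the same structures?

The setting, unless another is named: electronic energy, B3LYP-D3(BJ)/def2-SVP, the gas phase, with a barrier measured from the reactant at its lowest located minimum. The calculation finds a 38.4 kcal/mol barrier above the reactant at its lowest located minimum, in electronic energy at B3LYP-D3(BJ)/def2-SVP in the gas phase. The step as a whole comes with a reaction energy that comes to -0.7 kcal/mol between the reactant and the product, each at its lowest located minimum, in electronic energy at B3LYP-D3(BJ)/def2-SVP in the gas phase.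

The single points begin with the other level that carries the B3LYP name. Here the step has a 41.1 kcal/mol barrier above the reactant at its lowest located minimum, in electronic energy at B3LYP/6-31G(d)//B3LYP-D3(BJ)/def2-SVP in the gas phase. Its two ends are separated by a reaction energy that comes to -1.6 kcal/mol between the reactant and the product, each at its lowest located minimum, in electronic energy at B3LYP/6-31G(d)//B3LYP-D3(BJ)/def2-SVP in the gas phase. From B3LYP-D3(BJ)/def2-SVP to B3LYP/6-31G(d)//B3LYP-D3(BJ)/def2-SVP the barrier, counted from the reactant at its lowest located minimum, rises by 2.7 kcal/mol; both barriers are in electronic energy in the gas phase.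

The next level keeps the basis set of the geometry's level and changes the functional. The same structures now carry a 41.0 kcal/mol barrier above the reactant at its lowest located minimum, in electronic energy at PBE0-D3(BJ)/def2-SVP//B3LYP-D3(BJ)/def2-SVP in the gas phase. For the whole step there is a reaction energy that comes to -0.8 kcal/mol between the reactant and the product, each at its lowest located minimum, in electronic energy at PBE0-D3(BJ)/def2-SVP//B3LYP-D3(BJ)/def2-SVP in the gas phase. From B3LYP-D3(BJ)/def2-SVP to PBE0-D3(BJ)/def2-SVP//B3LYP-D3(BJ)/def2-SVP the barrier, counted from the reactant at its lowest located minimum, rises by 2.6 kcal/mol; both barriers are in electronic energy in the gas phase.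

Two levels remain, each with a functional and a basis set of its own. One of them puts the step at a 42.7 kcal/mol barrier above the reactant at its lowest located minimum, in electronic energy at M06-2X/6-311+G(d,p)//B3LYP-D3(BJ)/def2-SVP in the gas phase, with a reaction energy that comes to 0.4 kcal/mol between the reactant and the product, each at its lowest located minimum, in electronic energy at M06-2X/6-311+G(d,p)//B3LYP-D3(BJ)/def2-SVP in the gas phase. From B3LYP-D3(BJ)/def2-SVP to M06-2X/6-311+G(d,p)//B3LYP-D3(BJ)/def2-SVP the barrier, counted from the reactant at its lowest located minimum, rises by 4.3 kcal/mol; both barriers are in electronic energy in the gas phase. The other has a 45.3 kcal/mol barrier above the reactant at its lowest located minimum, in electronic energy at ωB97X-D/def2-TZVP//B3LYP-D3(BJ)/def2-SVP in the gas phase, with a reaction energy that comes to -0.4 kcal/mol between the reactant and the product, each at its lowest located minimum, in electronic energy at ωB97X-D/def2-TZVP//B3LYP-D3(BJ)/def2-SVP in the gas phase. From B3LYP-D3(BJ)/def2-SVP to ωB97X-D/def2-TZVP//B3LYP-D3(BJ)/def2-SVP the barrier, counted from the reactant at its lowest located minimum, rises by 6.9 kcal/mol; both barriers are in electronic energy in the gas phase.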